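How far along its path does the saddle point of this step lie, and where does that place the step among the steps of its class?

The path starts at the reactant end, with every bond still as drawn on the left of this reaction: `COc1cccc(/[CH:8]=[CH:9]/[CH2:7][N:6]=[N+:5]=[N-:4])c1>>COc1cccc([C@H:8]([CH:9]=[CH2:7])[N:4]=[N+:5]=[N-:6])c1`. As drawn, from left to right, this step is a [3,3]-sigmatropic shift of an allylic azide (Winstein rearrangement).

On the left, a chain of three carbons and three nitrogens hangs on a benzene ring. C8 is the carbon joined to the ring; it carries one hydrogen and is double-bonded to C9. C9 also carries one hydrogen and is singly bonded to C7, a methylene carbon. The double bond between C8 and C9 is drawn trans, with the ring on C8 and C7 on C9 on opposite sides. C7 bears the azide through N6. Along the azide, N6 is double-bonded to N5 and N5 is double-bonded to N4; N5 carries the formal positive charge, and N4, the terminal atom of the chain, carries the formal negative charge.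

The groups at the reacting atoms are few. C8 bears the aryl group directly, and that ring carries a methoxy group meta to the ring carbon joined to C8. C7 bears hydrogens alone, apart from its bonds to C9 and N6.

The changes can be read off the two drawings. N4-C8 forms, so the terminal nitrogen of the azide attaches to the carbon on the ring. N6-C7 breaks, so the azide leaves the methylene carbon. One bond forms and one breaks. C7-C9 rises to a double bond and C9-C8 drops to a single bond, so the double bond passes to the other end of the three-carbon unit. The three nitrogens are drawn with two double bonds on both sides, but their ends trade roles: N4 is now the nitrogen bound to carbon, and N6 is the terminal atom with the formal negative charge.

On the right, C8 holds four different groups: hydrogen, the aryl group, N4 and C9. It is a stereocentre in the product. C9 and C7 make up a vinyl group, with C7 as its methylene end. Reactant and product are isomers, and the change of connection lies in the six atoms C8, C9, C7, N6, N5 and N4.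

A bond's progress is the share made of its change in Wiberg bond order from end to end of the path; the energies, electronic, in the gas phase, at B3LYP-D3(BJ)/def2-SVP, count from the minimum at the reactant end of the path. The step has a barrier of 25.0 kcal/mol and a reaction energy of +4.3 kcal/mol. At the saddle point N4-C8 measures 2.15 Å (bond order 0.33) and N6-C7 measures 2.27 Å (bond order 0.27). The 47 steps of its class, computed alike, have a median of 53% for how far the two forming and breaking bonds have come at the saddle point, and eight of ten lie between 50% and 54%; here it is 54% on the mean: this step lies at the upper edge of that span, within a point of its end. These steps split at their median reaction energy, +3.7 kcal/mol: the less uphill half has its saddle points at a median of 50%, the other half at 54%: in this class the bonds have come less far at the saddle points of the less uphill steps; this step is of the more uphill half. Three classes computed alike, in the order of their median reaction energies, each with that median and with the median of how far the bonds have come at its saddle points: 244 steps of the kind a [4+2] cycloaddition of an alpha-oxoketene with an alkyne to a 4H-pyran-4-one: -58.4 kcal/mol, 24%; 450 steps of the kind a 1,3-dipolar cycloaddition of a sulfine (a thiocarbonyl oxide) to an alkene: -32.0 kcal/mol, 37%; this step's own class, 47 steps: +3.7 kcal/mol, 53%. Over the steps of this step's class the bond in N4-C8's place is the further along at the saddle point in 0 of every 100, the one in N6-C7's place in 94; in 6 the two are level or no call can be made; in this step N6-C7 is the further along. Eight of ten or more of the steps of this step's class keep within 3 points of its median; allow for as much on a next step of the class; less far the less uphill that next step is. At the more reliable ωB97M-V/def2-TZVP the median reaction energy for the 1,3-dipolar cycloaddition of a sulfine to an alkene would be about -28 kcal/mol in place of -32.0 kcal/mol.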